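`C[C:4](/[N:6]=[C:2](/N)[CH2:1]C)=[CH2:3]>>C/[C:4](=[N:6]/[C-:2]=[NH2+])[CH2:3][CH2:1]C` is the step under discussion. Read off the drawing, two bonds change hands: C1-C3 forms and C1-C2 breaks. The reactant is an open chain in which an imine nitrogen joins an isopropenyl group to an amidine carbon that bears an amino group and an ethyl group. In the product the ethyl group stands on the former methylene end of the alkene, and the carbon it left is drawn with a formal negative charge beside an iminium nitrogen.

Atom by atom, the IAO charge, at B3LYP-D3(BJ)/def2-SVP, in e at the reactant end of the path, then at the transition state, then at the product end: C2 0.27, 0.10, -0.07; C1 -0.27, -0.25, -0.22; C3 -0.39, -0.30, -0.25; C4 0.13, 0.10, 0.11; N6 -0.36, -0.28, -0.15.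

C2 is the amidine carbon of the drawing, bonded to the amino group, to N6 and, in the reactant, to the methylene carbon of the ethyl group. In the calculation, on the way to the transition state C2 has become more negative by 0.17 e: the largest such shift among the labelled atoms. By the transition state about half of the shift in charge on the labelled atoms has taken place.

Again reactant end, transition state, product end of the path: the Wiberg orders (IAO basis, at B3LYP-D3(BJ)/def2-SVP) of the bonds that change: C1-C3 0.01, 0.48, 1.01; C1-C2 0.98, 0.39, 0.00; C4-C3 1.81, 1.38, 0.99; C4-N6 1.11, 1.37, 1.69. In the drawing, C2-N6 also goes from double to single, and the bond from C2 to the amino nitrogen from single to double.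

C1 is the methylene carbon of the migrating ethyl group, and C3 is the terminal methylene carbon of the isopropenyl group, attached to C4. In the mode that belongs to the single imaginary frequency of 592i cm-1 at the transition state, C1-C3 has the largest share of the stretching of the two forming and breaking bonds: 68%. C2 is no end of C1-C3; it sits next to that bond, being the partner of C1 in C1-C2, and it is separated from C3 by N6 and C4.

For the transfer of the ethyl group from the amidine carbon to the alkene terminus, the computed path has a barrier of 83.9 kcal/mol in electronic energy above the minimum at the reactant end of the path at ωB97M-V/def2-TZVP//B3LYP-D3(BJ)/def2-SVP in the gas phase.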